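The bonds to be made and broken are named by the labels of `CC(=O)c1ccc([C:5](=[O:4])[SiH3:2])cc1>>CC(=O)c1ccc([C:5][O:4][SiH3:2])cc1`: Si2-O4 forms, Si2-C5 breaks, and C5-O4 drops to a single bond. Reactant and product are isomers: the reactant `CC(=O)c1ccc([C:5](=[O:4])[SiH3:2])cc1` holds C5 in a carbonyl group that bears the silyl group, and the product `CC(=O)c1ccc([C:5][O:4][SiH3:2])cc1` holds C5 as a carbene carbon that bears the silyloxy group. The step drawn here, read from left to right, is a 1,2-shift of silicon from carbon to oxygen in an acylsilane.

In the reactant, C5 has three neighbours: O4, joined by a double bond; Si2, joined by a single bond; and a carbon of the benzene ring. O4 has C5 as its one neighbour. Si2 has four neighbours, C5 and three hydrogens. In the product, Si2 again has four neighbours, now O4 and the same three hydrogens. At silicon the exchange is one neighbour for another: C5 for O4. O4 now has two neighbours, C5 and Si2, each joined by a single bond, and it stays bonded to C5 in both structures. C5 ends with two single bonds, one to O4 and one to the ring carbon, and it bears no hydrogen. That two-coordinate carbon makes the product a carbene. The silyl group bears three hydrogens and no carbon substituent. Both structures are drawn with no formal charge on any atom.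

Next to the reacting atoms stands the aryl group on C5, and the bond from C5 to its ring carbon is drawn the same on both sides. The six-membered benzene ring carries two substituents in para relation. One is the carbonyl carbon of the acylsilane, and the other is an acetyl group, a carbonyl group with a methyl group on it. The ring, the methyl group and the carbon-oxygen double bond of the acetyl group are drawn the same in both structures. The reactant therefore has two carbonyl groups, and the product has one, that of the acetyl group.

Energies are electronic, at B3LYP-D3(BJ)/def2-SVP in the gas phase, counted from the minimum at the reactant end of the path; how far a bond has come means the share made of its change in Wiberg bond order between the path's two ends. The step has a barrier of 35.5 kcal/mol and a reaction energy of +32.9 kcal/mol. The saddle point in numbers: Si2-O4 1.82 Å (bond order 0.46) and Si2-C5 2.06 Å (bond order 0.47). The 50 steps of its class, computed alike, have a median of 56% for how far the two forming and breaking bonds have come at the saddle point, and eight of ten lie between 50% and 62%; here it is 58% on the mean: this step lies inside that span. Halved at the median of their reaction energies, +32.5 kcal/mol, these steps show a median of 51% at the saddle points of the less uphill half and of 58% in the other half: in this class the bonds have come less far at the saddle points of the less uphill steps; this step is of the more uphill half. Its class beside two others computed alike, in the order of their median reaction energies; each gives that median and the median of how far the bonds have come at the saddle points: a 1,3-dipolar cycloaddition of a diazo compound to an alkyne, 249 steps: -44.3 kcal/mol, 26%; a retro-Diels-Alder loss of dinitrogen from a 3,6-dihydropyridazine to a diene, 337 steps: -31.5 kcal/mol, 39%; this step's class, 50 steps: +32.5 kcal/mol, 56%. On a next step of this step's class allow for 6 points to either side of the class's median: eight of ten or more of its steps lie within that; less far the less uphill that next step is.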